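Looking at `C1CC[CH:9]=[N+:8]([O-:3])C1.C/[CH:1]=[CH:5]\[N+](=O)[O-]>>C[C@@H:1]1[C@H:9]2CCCC[N:8]2[O:3][C@@H:5]1[N+](=O)[O-]`, the forecaster thought that the nitro group should drain electron density from the alkene, most strongly from C1. It mistook the carbon C9 for the nucleophilic end, which in a nitrone is the oxygen, and reasoned that C9 would attack C1 and that O3 would close onto C5.

What is drawn? The step drawn here, read from left to right, is a 1,3-dipolar cycloaddition of a nitrone to an alkene. Partner A is `[O-:3][N+:8]1=[CH:9]CCCC1`, which bears O3, N8 and C9, and partner B is `C/[CH:1]=[CH:5]\[N+](=O)[O-]`, which bears C1 and C5. In the drawing, N8 and C9 stand in a six-membered ring, the methyl group stands on C1, and the nitro group stands on C5. C9-C1 and O3-C5 form in this step. C9-N8 drops to a single bond, and C1-C5 drops to a single bond. The product carries a new ring of O3, N8, C9, C1 and C5, fused to the old ring at C9-N8.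

How far along would each new bond be at the transition state? The forecaster expected C9-C1 to be the advanced bond and O3-C5 to trail it. It pictured C5 keeping partial carbanion character next to the nitro group.

How hard would the climb be? The forecaster judged the alkene activated, so the climb should be eased. It reasoned that the loss of translational and rotational freedom should add to the climb in free energy.

Where would the transition state lie on the path? The forecaster assumed a strongly exothermic closure of the ring. It concluded that both new bonds should still be long at the transition state and that the transition state should be early.

What do the new bonds look like in the calculation? Start from the finished ring, with a C9-C1 distance of 1.54 Å at the product end of the path and an O3-C5 distance of 1.39 Å. The optimised saddle point has a single imaginary frequency of 383i cm-1. Between the two carbons, the structure has a C9-C1 distance of 2.06 Å at the transition state. The forecast of 2.12 Å for C9-C1 proved 0.06 Å too long, which counts as a hit. At the oxygen end, the same structure has an O3-C5 distance of 2.14 Å. The forecast of 2.32 Å for O3-C5 proved 0.18 Å too long.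

How far have the bonds come? The charges are IAO charges and the bond orders are of Wiberg's kind, in the IAO basis, at B3LYP-D3(BJ)/def2-SVP. The new bonds stand at C9-C1 with a bond order of 0.46 at the transition state and O3-C5 with a bond order of 0.32. The bonds of the two partners stand at C9-N8 with a bond order of 1.29, C1-C5 with a bond order of 1.41 and O3-N8 with a bond order of 1.26. C9-C1 has made 47% of its change in bond order, and O3-C5 has made 30% of its change in bond order. The two forming bonds have made 38% of their change in bond order on average, and the structure has a synchronicity of 0.78 at the transition state. The blind forecast that the transition state would be early holds: this is an early transition state. As for the course of the path, the path has a single stage, and along the path C9-C1 changes before O3-C5.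

Which way does charge move? Partner A has given up 0.12 e of charge at the transition state, and partner B has taken up 0.12 e of charge at the transition state. Among the frontier orbitals, the gap from the HOMO of partner A to the LUMO of partner B at B3LYP-D3(BJ)/def2-SVP, 3.2 eV, is smaller than the gap from the HOMO of partner B to the LUMO of partner A at B3LYP-D3(BJ)/def2-SVP, 7.5 eV.

What does the climb cost? The setting, unless another is named: free energy (low modes after Grimme, 1 M), M06-2X/def2-TZVP//B3LYP-D3(BJ)/def2-SVP, the gas phase, with a barrier measured from the complex of the two partners. For the reshaping of the two molecules, the electronic distortion energy of partner A at B3LYP-D3(BJ)/def2-SVP in the gas phase, 13.6 kcal/mol, and that of partner B, 13.3 kcal/mol, are about the same. Against that stands an electronic interaction energy of -25.4 kcal/mol between the two distorted partners at the transition state at B3LYP-D3(BJ)/def2-SVP in the gas phase. Over the whole step, the calculation has a -24.9 kcal/mol reaction energy between the minima at the two ends of the path, in free energy (low modes after Grimme, 1 M) at M06-2X/def2-TZVP//B3LYP-D3(BJ)/def2-SVP in the gas phase. The climb itself comes out as a 17.5 kcal/mol barrier above the complex of the two partners, in free energy (low modes after Grimme, 1 M) at M06-2X/def2-TZVP//B3LYP-D3(BJ)/def2-SVP in the gas phase. The blind forecast of 16.0 kcal/mol for the barrier in free energy (low modes after Grimme, 1 M) above the complex of the two partners at M06-2X/def2-TZVP//B3LYP-D3(BJ)/def2-SVP in the gas phase proved 1.5 kcal/mol too low, which counts as a hit.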